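`[CH2:7]=[S+:9][O-:3].c1coc(C[C:5]#[CH:8])n1`

At the saddle point of this step the reacting atoms form a ring of five atoms, C7, S9, O3, C8 and C5, in the reaction `[CH2:7]=[S+:9][O-:3].c1coc(C[C:5]#[CH:8])n1>>c1coc(C[C:5]2=[CH:8][O:3][S:9][CH2:7]2)n1`. The step drawn here, read from left to right, is a 1,3-dipolar cycloaddition of a sulfine (a thiocarbonyl oxide) to an alkyne. On the left, S9 stands between the methylene carbon C7 and the oxygen O3, with a formal positive charge on sulfur and a formal negative charge on oxygen. The alkyne ends in C8, which carries hydrogen, while C5 carries the methylene link to the oxazole ring. Two bonds form, C7-C5 and O3-C8. C7-S9 drops to a single bond, and C5 and C8, drawn with a triple bond on the left, are joined by a double bond on the right. The product carries no formal charges, and its new ring runs from C5 through C8, O3, S9 and C7 back to C5.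

These structures, the saddle point and the minima on both sides, were optimised at B3LYP-D3(BJ)/def2-SVP, and every other level named below is a single point on them. How high is the barrier of this step, and how far does the number differ from one level to the next? What reaction energy belongs to each level? Here the level is B3LYP-D3(BJ)/def2-SVP in the gas phase, energies are told in electronic energy and a barrier is measured from the separated molecules, save where something else is named. For this saddle point the calculation gives a barrier of 11.4 kcal/mol above the separated molecules, in electronic energy at B3LYP-D3(BJ)/def2-SVP in the gas phase. The first single point on the same structures yields a barrier of 18.5 kcal/mol above the separated molecules, in electronic energy at B3LYP/def2-SVP//B3LYP-D3(BJ)/def2-SVP in the gas phase. A second single point, with the basis set changed, comes to a barrier of 19.1 kcal/mol above the separated molecules, in electronic energy at B3LYP-D3(BJ)/def2-TZVP//B3LYP-D3(BJ)/def2-SVP in the gas phase. The third single point arrives at a barrier of 16.3 kcal/mol above the separated molecules, in electronic energy at M06-2X/6-311+G(d,p)//B3LYP-D3(BJ)/def2-SVP in the gas phase. The fourth stands at a barrier of 18.4 kcal/mol above the separated molecules, in electronic energy at ωB97X-D/6-311+G(d,p)//B3LYP-D3(BJ)/def2-SVP in the gas phase.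

Now the reaction energies, in the same order of levels. The step from the two partners to the ring product carries a reaction energy of -67.1 kcal/mol between the separate, relaxed molecules of the two sides, in electronic energy at B3LYP-D3(BJ)/def2-SVP in the gas phase. The first single point assigns it a reaction energy of -61.1 kcal/mol between the separate, relaxed molecules of the two sides, in electronic energy at B3LYP/def2-SVP//B3LYP-D3(BJ)/def2-SVP in the gas phase. The second comes to a reaction energy of -48.2 kcal/mol between the separate, relaxed molecules of the two sides, in electronic energy at B3LYP-D3(BJ)/def2-TZVP//B3LYP-D3(BJ)/def2-SVP in the gas phase. The third yields a reaction energy of -64.2 kcal/mol between the separate, relaxed molecules of the two sides, in electronic energy at M06-2X/6-311+G(d,p)//B3LYP-D3(BJ)/def2-SVP in the gas phase. The fourth stands at a reaction energy of -62.5 kcal/mol between the separate, relaxed molecules of the two sides, in electronic energy at ωB97X-D/6-311+G(d,p)//B3LYP-D3(BJ)/def2-SVP in the gas phase.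

What remains is the size of each shift of the barrier against the level of the geometry, taken in the same sequence. For the first single point, going from B3LYP-D3(BJ)/def2-SVP to B3LYP/def2-SVP//B3LYP-D3(BJ)/def2-SVP, in electronic energy in the gas phase, raises the barrier, counted from the separated molecules, by 7.1 kcal/mol. For the second, going from B3LYP-D3(BJ)/def2-SVP to B3LYP-D3(BJ)/def2-TZVP//B3LYP-D3(BJ)/def2-SVP, in electronic energy in the gas phase, raises the barrier, counted from the separated molecules, by 7.7 kcal/mol. For the third, going from B3LYP-D3(BJ)/def2-SVP to M06-2X/6-311+G(d,p)//B3LYP-D3(BJ)/def2-SVP, in electronic energy in the gas phase, raises the barrier, counted from the separated molecules, by 4.9 kcal/mol. For the fourth, going from B3LYP-D3(BJ)/def2-SVP to ωB97X-D/6-311+G(d,p)//B3LYP-D3(BJ)/def2-SVP, in electronic energy in the gas phase, raises the barrier, counted from the separated molecules, by 7.0 kcal/mol. Outside that comparison, ωB97M-V/def2-TZVP, which benchmarks usually find more accurate, gives this step a barrier of 22.1 kcal/mol and a reaction energy of -53.2 kcal/mol on the same geometries.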